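Let's start at the reactant end of the path, with the ring of the reactant closed and every bond as drawn. Here is the step you are going to walk through: `CC[C@@:4]1(c2cccc([N+](=O)[O-])c2)[CH2:5][C:8](=O)[O:7]1>>CC[C:4](c1cccc([N+](=O)[O-])c1)=[O:7].O=[C:8]=[CH2:5]`. The step drawn here, read from left to right, is a [2+2] cycloreversion of a beta-lactone to a ketene and a carbonyl compound.

Look at the left-hand side. You have a four-membered ring made of three carbons and one oxygen. Now put the labels on it. C4 carries an ethyl group and a phenyl ring with a nitro group in the meta position, and it is bonded to the ring oxygen O7 and to the methylene carbon C5. C8 is the carbonyl carbon, bonded to C5 and to O7, with its own oxygen outside the ring.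

Now look to the right of the arrow. You find a ketone, with the ethyl group and the nitro-bearing ring still on C4 and with O7 as its carbonyl oxygen. Beside it stands ketene, whose two carbons are C5 and C8. These two molecules share no bond, so which bonds have to go? Read it off the drawing: C5-C4 breaks and O7-C8 breaks. Each of these cuts a different pair of ring atoms apart, C4 from C5 and C8 from O7. The other two ring bonds remain. C5-C8 rises to a double bond, and C4-O7 rises to a double bond.

That leaves you with open questions for the walk along the path. Where on the path does the transition state lie? How high is it? And do C5-C4 and O7-C8 change together or one after the other?

Two conventions now, for everything that comes. The level is B3LYP-D3(BJ)/def2-SVP in the gas phase and the energies are given in electronic energy, unless something else is named; a barrier is counted from the minimum at the reactant end of the path. The bond orders are of Wiberg's kind, in the IAO basis and the charges are IAO charges.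

What does the path look like as a whole? The path has a single stage.

Let's stop at a point on the climb. Keep your eye on C5-C4 and O7-C8, and on the energy beside them. At 50% of the stretch of the path in which the bonds change the electronic energy at B3LYP-D3(BJ)/def2-SVP in the gas phase is 47.5 kcal/mol above the minimum at the reactant end of the path, with C5-C4 at 2.32 Å (bond order 0.42), O7-C8 at 1.54 Å (0.72).

Where is the top, then? The transition state lies at 59% of the stretch of the path in which the bonds change, and judged by how far the bond changes have come, the transition state is central.

How high is it? The climb to that saddle point comes out as a 48.5 kcal/mol barrier in electronic energy above the minimum at the reactant end of the path at B3LYP-D3(BJ)/def2-SVP in the gas phase. Beside it stands a 55.0 kcal/mol barrier in electronic energy above the minimum at the reactant end of the path at ωB97M-V/def2-TZVP//B3LYP-D3(BJ)/def2-SVP in the gas phase.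

Now for your question on the two breaking bonds. Take each one against its own change. C5-C4 reaches half of its change at 45% of the stretch of the path in which the bonds change, and O7-C8 reaches half of its change at 63% of that stretch. And at the saddle point itself? At the transition state, C5-C4 is further along than O7-C8.

Now walk on over the top, and look at the same two bonds on the other side. Compare their lengths and bond orders for yourself, and note the energy.

At 97% of the stretch of the path in which the bonds change the electronic energy at B3LYP-D3(BJ)/def2-SVP in the gas phase is 35.1 kcal/mol above the minimum at the reactant end of the path, with C5-C4 at 2.71 Å (bond order 0.03), O7-C8 at 2.16 Å (0.10). At 97% of that stretch the path is not yet at its end: the energy there lies 13.0 kcal/mol above the minimum at the product end of the path. The step has a reaction energy in electronic energy between the minima at the two ends of the path at B3LYP-D3(BJ)/def2-SVP in the gas phase that comes to 22.1 kcal/mol.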